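`C=C[C:6]#[N+:3][O-:7].C/[N:5]=[CH:4]/CC(F)(F)F>>C=C[C:6]1=[N:3][O:7][C@@H:4](CC(F)(F)F)[N:5]1C`

`[CH:6]#[N+:3][O-:7].C/[N:5]=[CH:4]/CC(F)(F)F>>C[N:5]1[CH:6]=[N:3][O:7][C@@H:4]1CC(F)(F)F`

One class holds both reactions shown: taken from left to right as drawn, either one is a 1,3-dipolar cycloaddition of a nitrile oxide to an imine.

Both reactions share one left-hand partner, the same imine, with a methyl group on N5 and a trifluoroethyl group on C4. Beside it, on the left-hand side of each reaction, stands a nitrile oxide: C6 is triply bonded to N3, and N3, with a formal positive charge, is bonded to O7, with a formal negative charge. The right-hand side of each reaction is one neutral molecule built on a five-membered ring of the atoms C6, N3, O7, C4 and N5. That ring holds two bonds absent from the left-hand side: C6-N5 and O7-C4 form. The imine's N5-C4 drops to a single bond, and C6-N3, triple on the left-hand side, is a double bond on the right-hand side. The formal charges on N3 and O7 are gone. The one group changed between the two reactions is the substituent on C6: a vinyl group in the vinyl member, a hydrogen atom in the hydrogen member. On the left-hand side this group sits directly on C6, an atom whose bonds change. On the right-hand side it sits on the same atom, now a ring atom joined to N3 and N5.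

Lower means more negative or less positive, and a lower member is named only where the two differ by more than 1.0 kcal/mol; structures are not part of the comparison: reactants and products are those of B3LYP-D3(BJ)/def2-SVP, and so are the harmonic frequencies; both reaction energies are defined alike: the difference between the separate, relaxed molecules of the two sides, with the left-hand side subtracted; the level B3LYP-D3(BJ)/def2-SVP and the gas phase are common to the four reaction energies; free energy is meant at 298.15 K, with each molecule as an ideal gas at 1 atm; both reactions join two molecules into one; the entropy lost with the free motion of two molecules enters only the free energy, with a plus sign.

The vinyl member has a reaction energy of -40.0 kcal/mol in electronic energy, the hydrogen member one of -40.8 kcal/mol; with a difference of 0.8 kcal/mol no lower member is named.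

The vinyl member's reaction energy in free energy amounts to -22.2 kcal/mol, the hydrogen member's to -24.1 kcal/mol; the hydrogen member's reaction energy is the lower of the two, by 1.9 kcal/mol.

Subtracting the vinyl member's reaction energy from the hydrogen member's gives the energy of a formal exchange: the hydrogen member's reaction forwards, the vinyl member's backwards.

The shifts from electronic energy to free energy are +17.8 kcal/mol (the vinyl member) and +16.7 kcal/mol (the hydrogen member); the difference was -0.8 kcal/mol and becomes -1.9 kcal/mol: a change of 1.1 kcal/mol.

From 67 reactions of this class 81 pairs were formed and counted: signs aside, the median is 17.3 kcal/mol for a reaction energy's shift and 0.8 kcal/mol for a difference's change, and 1.7 kcal/mol bounds the change in eight pairs out of ten; ranking is possible in electronic energy for 67 pairs: in free energy the ranking comes out the same in 58, opposite in none, too close to call in 9; this pair is one of the pairs counted for the class.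

Looking ahead to the next pair of this class, the difference in electronic energy is kept as the estimate in free energy, with 1.7 kcal/mol either way covering eight cases out of ten; in 58 of the 67 ranked pairs the lower member stays the same; a difference changes by 0.8 kcal/mol in the median, a reaction energy on its own shifts by 17.3 kcal/mol: at least twice as much; the 1.7 kcal/mol reflects how the differences scatter, not how accurate the harmonic treatment is.

Held against that rule, this pair's difference changes by 1.1 kcal/mol, within the rule's 1.7 kcal/mol; no ranking can be given in electronic energy; in free energy the hydrogen member is the lower.

How often such an estimate holds was counted on some computed cases of the class; for further cases it may hold less often.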